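`C[C:4]1=[C:2](C(F)(F)F)[C:8](=[O:6])[C:1](=[O:7])[O:3]1>>C[C:4]([C:2](C(F)(F)F)=[C:8]=[O:6])=[O:3].[C-:1]#[O+:7]`

`C[C:4]1=[C:2]([N+](=O)[O-])[C:8](=[O:6])[C:1](=[O:7])[O:3]1>>C[C:4]([C:2]([N+](=O)[O-])=[C:8]=[O:6])=[O:3].[C-:1]#[O+:7]`

Taken from left to right as drawn, the one reaction is a loss of carbon monoxide from a furan-2,3-dione to an alpha-oxoketene and so is the other.

The trifluoromethyl member carries a trifluoromethyl group on C2, and the nitro member carries a nitro group there; this one group is the single change between the two reactions. The left-hand side of each reaction is one molecule with a five-membered ring. That ring runs from O3 through C1, C8, C2 and C4 back to O3, with O7 on C1, O6 on C8 and a methyl group on C4. The right-hand side of each reaction is two molecules: carbon monoxide, built from C1 and O7, and an open-chain alpha-oxoketene, in which C2 links C4 to C8. In both members, O3-C1 and C1-C8 are gone, and the right-hand side has no bond between atoms that were unconnected on the left-hand side. O3-C4 and C8-C2 each rise to a double bond, C1-O7 rises to a triple bond, and C2-C4 drops to a single bond. On both sides of both reactions the changed group sits on C2, an atom whose bonds change, and next to C8, one end of the broken C1-C8. O3 and C1 lie further off.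

Either member's reaction energy is a difference between the separate, relaxed molecules of the two sides: right-hand side less left-hand side; the four numbers rest on the structures optimised at B3LYP-D3(BJ)/def2-SVP; lower means further towards the negative; at 1.0 kcal/mol or less apart, two reaction energies are too close to call; the reaction energies compared are electronic ones, for the gas phase.

Taken at B3LYP-D3(BJ)/def2-SVP, the reaction energy is 21.5 kcal/mol in the trifluoromethyl member's case and 19.5 kcal/mol in the nitro member's; the nitro member's reaction energy is the lower of the two, by 2.0 kcal/mol.

The reaction energies at B3LYP-D3(BJ)/def2-TZVP are 15.0 kcal/mol (the trifluoromethyl member) and 12.9 kcal/mol (the nitro member); the two differ by 2.1 kcal/mol, with the nitro member the lower.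

On paper, the nitro member's reaction forwards and the trifluoromethyl member's backwards add up to an exchange, whose energy is the nitro member's reaction energy less the trifluoromethyl member's.

The step from B3LYP-D3(BJ)/def2-SVP to B3LYP-D3(BJ)/def2-TZVP changes the reaction energy of the trifluoromethyl member by -6.5 kcal/mol and that of the nitro member by -6.6 kcal/mol; the difference between the two changes by 0.1 kcal/mol, from -2.0 kcal/mol to -2.1 kcal/mol.

From 238 reactions of this class 345 pairs were formed and counted: this change of level shifts a reaction energy by 6.5 kcal/mol and the difference within a pair by 0.3 kcal/mol, median sizes; in eight pairs out of ten the difference changes by at most 0.7 kcal/mol; a lower member is named at B3LYP-D3(BJ)/def2-SVP in 200 pairs; at B3LYP-D3(BJ)/def2-TZVP that member stays lower in 190, gives way in none, and the call is too close in 10; this pair was itself counted.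

Looking ahead to the next pair of this class, no correction is applied: the difference at B3LYP-D3(BJ)/def2-SVP is taken over at B3LYP-D3(BJ)/def2-TZVP, and eight times out of ten that misses by 0.7 kcal/mol or less; the ranking is kept in 190 of 200 ranked pairs; single reaction energies are shifted at least twice as much, 6.5 kcal/mol against 0.3 kcal/mol in the median; agreement between the two settings is counted; the accuracy of either level is a separate matter.

Carried over unchanged, this pair's difference would be off by 0.1 kcal/mol, within the 0.7 kcal/mol allowed; at B3LYP-D3(BJ)/def2-SVP as at B3LYP-D3(BJ)/def2-TZVP, the lower reaction energy belongs to the nitro member.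

How often such an estimate holds was counted on some computed cases of the class; for further cases it may hold less often.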